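Look at what sits on the reacting atoms in `C1COC([C:8]#[C:2][CH2:4][S:6][CH:7]=[CH2:9])O1>>C1COC([C:8]([CH2:9][CH:7]=[S:6])=[C:2]=[CH2:4])O1`. On the left, the alkyne carbon C8 carries a ring of five atoms, two of them oxygen, and the other alkyne carbon, C2, carries the methylene C4. C4 is bonded to sulfur S6, and S6 carries the vinyl group C7 and C9, with C9 as the methylene end. Which bonds change? C9-C8 forms and S6-C4 breaks. C7-S6 rises to a double bond, C4-C2 rises to a double bond, C9-C7 drops to a single bond, and C2-C8 drops to a double bond. The atoms C8, C2, C4, S6, C7 and C9 make up the ring of six atoms at the transition state.

The step drawn here, read from left to right, is a propargyl Claisen-type [3,3]-sigmatropic rearrangement to an allene.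

What barrier would you expect from these structures? The forecaster reasoned that the carbon-sulfur bond would break more easily than the carbon-oxygen bond of an oxygen analogue, and that the barrier should lie below that analogue's. The forecaster thought that bending the linear alkyne toward an allene would cost some energy. The acetal ring on C8 should leave the barrier almost unchanged.

And the end of the step? The forecaster reasoned that a weak thiocarbonyl pi bond would cost the step much of the driving force of the oxygen case. The forecaster assumed that going from alkyne to allene would be roughly neutral or slightly uphill. Trading a carbon-sulfur bond for a carbon-carbon bond should pay, and the step should end mildly downhill.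

Now to the calculation: the level is ωB97M-V/def2-TZVP//B3LYP-D3(BJ)/def2-SVP in the gas phase, the energies are given in electronic energy and a barrier is counted from the reactant at its lowest located minimum, unless something else is named. The saddle point comes out with a 25.8 kcal/mol barrier in electronic energy above the reactant at its lowest located minimum at ωB97M-V/def2-TZVP//B3LYP-D3(BJ)/def2-SVP in the gas phase. The blind forecast of 28.0 kcal/mol for the barrier in electronic energy above the reactant at its lowest located minimum at ωB97M-V/def2-TZVP//B3LYP-D3(BJ)/def2-SVP in the gas phase was 2.2 kcal/mol too high.

What does the first correction bring? Bring in the zero-point vibrations and you have a 25.2 kcal/mol barrier in electronic energy with zero-point energy above the reactant at its lowest located minimum at ωB97M-V/def2-TZVP//B3LYP-D3(BJ)/def2-SVP in the gas phase. The next kind along gives a 24.5 kcal/mol barrier in enthalpy above the reactant at its lowest located minimum at ωB97M-V/def2-TZVP//B3LYP-D3(BJ)/def2-SVP in the gas phase. The step to free energy brings a 27.4 kcal/mol barrier in free energy (harmonic, 1 atm) above the reactant at its lowest located minimum at ωB97M-V/def2-TZVP//B3LYP-D3(BJ)/def2-SVP in the gas phase, and the change of standard state brings a 27.4 kcal/mol barrier in free energy (harmonic, 1 M) above the reactant at its lowest located minimum at ωB97M-V/def2-TZVP//B3LYP-D3(BJ)/def2-SVP in the gas phase.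

The treatment of low modes after Grimme places each vibration's entropy between that of a harmonic oscillator and that of a free rotor, closer to the rotor the softer the vibration, while zero-point energy and enthalpy stay harmonic. With that treatment you arrive at a 26.4 kcal/mol barrier in free energy (low modes after Grimme, 1 atm) above the reactant at its lowest located minimum at ωB97M-V/def2-TZVP//B3LYP-D3(BJ)/def2-SVP in the gas phase, and at the other standard state at a 26.4 kcal/mol barrier in free energy (low modes after Grimme, 1 M) above the reactant at its lowest located minimum at ωB97M-V/def2-TZVP//B3LYP-D3(BJ)/def2-SVP in the gas phase.

Now hold the geometries fixed and change the level. With the saddle point and the minima on both sides kept as optimised at B3LYP-D3(BJ)/def2-SVP, the barrier in electronic energy above the reactant at its lowest located minimum in the gas phase comes to 20.0 kcal/mol at B3LYP-D3(BJ)/def2-SVP, 20.4 kcal/mol at B3LYP/6-31G(d), 20.9 kcal/mol at B3LYP-D3(BJ)/def2-TZVP, 24.7 kcal/mol at M06-2X/def2-TZVP and 25.8 kcal/mol at ωB97M-V/def2-TZVP. How far does each level move from the one that made the geometries? Start here: with B3LYP-D3(BJ)/def2-SVP as the reference, B3LYP/6-31G(d)//B3LYP-D3(BJ)/def2-SVP moves the barrier, counted from the reactant at its lowest located minimum, by no more than 0.4 kcal/mol, in electronic energy in the gas phase: the two values count as about the same. Next in the row, with B3LYP-D3(BJ)/def2-SVP as the reference, B3LYP-D3(BJ)/def2-TZVP//B3LYP-D3(BJ)/def2-SVP moves the barrier, counted from the reactant at its lowest located minimum, by no more than 0.9 kcal/mol, in electronic energy in the gas phase: the two values count as about the same. And the third: with B3LYP-D3(BJ)/def2-SVP as the reference, M06-2X/def2-TZVP//B3LYP-D3(BJ)/def2-SVP gives a barrier, counted from the reactant at its lowest located minimum, that is 4.7 kcal/mol higher, in electronic energy in the gas phase.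

Where does the step lead? Here the path shows a -10.3 kcal/mol reaction energy in electronic energy between the minima at the two ends of the path at B3LYP-D3(BJ)/def2-SVP in the gas phase. The second figure is a -7.1 kcal/mol reaction energy in electronic energy between the minima at the two ends of the path at ωB97M-V/def2-TZVP//B3LYP-D3(BJ)/def2-SVP in the gas phase. The third figure is a -10.1 kcal/mol reaction energy in electronic energy between the reactant and the product, each at its lowest located minimum at ωB97M-V/def2-TZVP//B3LYP-D3(BJ)/def2-SVP in the gas phase. The blind forecast of -4.0 kcal/mol for the reaction energy in electronic energy between the reactant and the product, each at its lowest located minimum at ωB97M-V/def2-TZVP//B3LYP-D3(BJ)/def2-SVP in the gas phase was 6.1 kcal/mol too high.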